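In `[H]/N=[CH:8]\[N:7](C)[N:4]=[C:6](C)C>>[H]/N=[CH:8]\[N+:4](=[C:6](C)C)[N-:7]C` you have to make C8-N4 and break N7-C8. What is called its class here: steps of two public data sets, computed anew, whose bonds form, break and change in order between the same elements and in the same pattern as this one's.

What do you have in the reactant? It is one open-chain molecule with no ring anywhere, and its backbone runs from one imine unit to a second imine unit. C8 carries one hydrogen and a double bond to a nitrogen that bears a hydrogen of its own; this unlabelled nitrogen is the outer end of the chain. C8 is tied by a single bond to N7. What else sits on N7? A methyl group and a single bond to N4, which gives N7 three neighbours and no formal charge. N4 has a double bond to C6, and C6 carries two methyl groups.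

What has to happen at C8? It trades one nitrogen neighbour for another: N7-C8 breaks and C8-N4 forms. N7 and N4 are the two ends of the nitrogen-nitrogen bond, which stands in both drawings. The group that changes place is C8 with its hydrogen and its imine nitrogen, and it passes from one nitrogen to the adjacent one. C6-N4 is drawn as a double bond on both sides of the arrow. How many molecules take part? One: this is a rearrangement inside a single molecule, with nothing added and nothing lost.

What is new in the product? C8-N4 is the new bond. N4 now bears C8, N7 and the double bond to C6, and it carries a formal positive charge. N7 now bears its methyl group and N4, and it carries a formal negative charge.

Geometries from B3LYP-D3(BJ)/def2-SVP; on them electronic energies in the gas phase, barriers from the minimum at the reactant end of the path. This step's barrier reads 57.3 kcal/mol at B3LYP/def2-SVP and 57.1 kcal/mol at B3LYP-D3(BJ)/def2-SVP, a move by -0.2 kcal/mol. Among the 59 steps of its class computed alike the median move is +0.3 kcal/mol; between -0.6 kcal/mol and +0.7 kcal/mol lie eight of ten: this step lies inside that span. A small median move, +0.3 kcal/mol: what counts on a next step of this class computed alike is the allowance, 0.9 kcal/mol around the barrier at B3LYP/def2-SVP with the median added: it held in eight of ten or more of these steps. For this step too the sum came within the allowance: 57.6 kcal/mol, 0.5 kcal/mol from its barrier at B3LYP-D3(BJ)/def2-SVP; without the median added the miss is 0.2 kcal/mol; this step is one of the 59 steps counted.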